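`[OH+]=C([C:4](F)=[CH2:7])[C:1](F)=[CH2:2]`

The central carbon of this cation bears a protonated carbonyl oxygen, and the formal charge is drawn on that oxygen. To either side of the central carbon stands a carbon bearing a fluorine, C1 on one side and C4 on the other. Each of these ends in a methylene group: C2 on C1, C7 on C4. The step as drawn is `[OH+]=C([C:4](F)=[CH2:7])[C:1](F)=[CH2:2]>>OC1=[C:1](F)[CH2:2][CH2:7][C+:4]1F`.

The step drawn here, read from left to right, is a Nazarov cyclisation.

What changes between the two sides? One bond forms, C7-C2. C1-C2 drops to a single bond, C7-C4 drops to a single bond, and the bond between the central carbon and C1 rises to a double bond. The product holds a five-membered ring. Its formal charge is drawn on C4, which keeps its fluorine, and the oxygen is now a hydroxyl group.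

How high is the saddle point of this ring closure? The level is ωB97M-V/def2-TZVP//B3LYP-D3(BJ)/def2-SVP in the gas phase and the energies are given in electronic energy, unless something else is named; a barrier is counted from the reactant at its lowest located minimum. The calculation finds a barrier in electronic energy above the reactant at its lowest located minimum at ωB97M-V/def2-TZVP//B3LYP-D3(BJ)/def2-SVP in the gas phase that comes to 19.9 kcal/mol.

Does that number move with the kind of energy? The next kind brings a barrier in electronic energy with zero-point energy above the reactant at its lowest located minimum at ωB97M-V/def2-TZVP//B3LYP-D3(BJ)/def2-SVP in the gas phase that comes to 19.7 kcal/mol. The enthalpy of activation is the difference in heat content between the saddle point and the reactant at constant pressure. For this step it appears as a barrier in enthalpy above the reactant at its lowest located minimum at ωB97M-V/def2-TZVP//B3LYP-D3(BJ)/def2-SVP in the gas phase that comes to 19.2 kcal/mol. Free energy opens with a barrier in free energy (harmonic, 1 atm) above the reactant at its lowest located minimum at ωB97M-V/def2-TZVP//B3LYP-D3(BJ)/def2-SVP in the gas phase that comes to 20.5 kcal/mol. Another treatment of the soft vibrations brings a barrier in free energy (low modes after Grimme, 1 atm) above the reactant at its lowest located minimum at ωB97M-V/def2-TZVP//B3LYP-D3(BJ)/def2-SVP in the gas phase that comes to 20.2 kcal/mol. The standard state is the remaining choice, and it brings a barrier in free energy (harmonic, 1 M) above the reactant at its lowest located minimum at ωB97M-V/def2-TZVP//B3LYP-D3(BJ)/def2-SVP in the gas phase that comes to 20.5 kcal/mol. The same choice, made with the other treatment of the soft vibrations, brings a barrier in free energy (low modes after Grimme, 1 M) above the reactant at its lowest located minimum at ωB97M-V/def2-TZVP//B3LYP-D3(BJ)/def2-SVP in the gas phase that comes to 20.2 kcal/mol.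

What happens when the structures stay and the method changes? Keeping the structures of the saddle point and of the minima on both sides as B3LYP-D3(BJ)/def2-SVP gave them, the barrier in electronic energy above the reactant at its lowest located minimum in the gas phase is 21.6 kcal/mol at B3LYP-D3(BJ)/def2-SVP, 17.0 kcal/mol at PBE0-D3(BJ)/def2-TZVP, 21.8 kcal/mol at ωB97X-D/def2-SVP, 19.4 kcal/mol at ωB97X-D/def2-TZVP and 19.9 kcal/mol at ωB97M-V/def2-TZVP.

Take the level of the geometries as the reference. Set against B3LYP-D3(BJ)/def2-SVP, ωB97X-D/def2-SVP//B3LYP-D3(BJ)/def2-SVP moves the barrier, counted from the reactant at its lowest located minimum, by 0.2 kcal/mol, which counts as about the same, both in electronic energy in the gas phase. Next, set against B3LYP-D3(BJ)/def2-SVP, ωB97X-D/def2-TZVP//B3LYP-D3(BJ)/def2-SVP lowers the barrier, counted from the reactant at its lowest located minimum, by 2.2 kcal/mol, both in electronic energy in the gas phase. In turn, set against B3LYP-D3(BJ)/def2-SVP, PBE0-D3(BJ)/def2-TZVP//B3LYP-D3(BJ)/def2-SVP lowers the barrier, counted from the reactant at its lowest located minimum, by 4.6 kcal/mol, both in electronic energy in the gas phase.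

What does a surrounding continuum do to the barrier of this cation? Two models for each of two liquids answer that. Going from the gas phase to a conductor-like polarizable continuum model of acetonitrile at B3LYP-D3(BJ)/def2-SVP, in electronic energy, lowers the barrier, counted from the reactant at its lowest located minimum, by 3.9 kcal/mol, and going from the gas phase to the SMD (solvation model based on density) continuum model of acetonitrile at B3LYP-D3(BJ)/def2-SVP, in electronic energy, lowers the barrier, counted from the reactant at its lowest located minimum, by 5.2 kcal/mol. For the second liquid, going from the gas phase to a conductor-like polarizable continuum model of toluene at B3LYP-D3(BJ)/def2-SVP, in electronic energy, lowers the barrier, counted from the reactant at its lowest located minimum, by 2.2 kcal/mol, and going from the gas phase to the SMD (solvation model based on density) continuum model of toluene at B3LYP-D3(BJ)/def2-SVP, in electronic energy, lowers the barrier, counted from the reactant at its lowest located minimum, by 2.6 kcal/mol.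

Where does the closure lead? The step shows a reaction energy of -21.4 kcal/mol in electronic energy between the minima at the two ends of the path at B3LYP-D3(BJ)/def2-SVP in the gas phase. The ring closure has a reaction energy of -24.3 kcal/mol in electronic energy between the minima at the two ends of the path at ωB97M-V/def2-TZVP//B3LYP-D3(BJ)/def2-SVP in the gas phase.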